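`c1cc([C:5]#[N+:3][N-:2][CH:7]=[CH2:9])ccn1`

Two groups can be read off the drawing at the ends of the reacting chain: a pyridine ring, joined through the carbon opposite its nitrogen, sits on C5, and a vinyl group, made up of C7 and C9, sits on N2. The step as drawn is `c1cc([C:5]#[N+:3][N-:2][CH:7]=[CH2:9])ccn1>>c1cc([C:5]2=[N:3][N:2]=[CH:7][CH2:9]2)ccn1`. The step drawn here, read from left to right, is a 1,5-electrocyclisation of an N-vinyl nitrile imine.

The reactant is an open chain of five atoms, running C5, N3, N2, C7, C9. C5-N3 is drawn as a triple bond, N3 carries a formal positive charge, N2 carries a formal negative charge, and C7-C9 is drawn as a double bond. C9 is a methylene end with two hydrogens, and C7 carries one hydrogen. The product is a five-membered ring with two adjacent nitrogens and no formal charges. The new bond is C5-C9: it closes the ring and joins the carbon bearing the pyridine ring to the methylene end. The drawing shows no bond that is gone, since every pair of atoms bonded in the reactant is also bonded in the product. The changes among the chain's existing bonds are changes of drawn order: C7-C9 drops to a single bond, N2-C7 rises to a double bond, and C5-N3, triple on the reactant side, is double on the product side. C9 is now the ring's methylene carbon, with single bonds to C5 and C7.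

A reaction energy here is the product side's energy less the reactant side's, taken between the reactant and the product, each at its lowest located minimum; throughout this class one molecule becomes another; the geometries, the harmonic frequencies and the energies all come from one level, B3LYP-D3(BJ)/def2-SVP in the gas phase; each species counts as an ideal gas at 1 atm, 298.15 K. For this step the calculation gives a reaction energy of -37.6 kcal/mol in electronic energy and of -34.1 kcal/mol in free energy: its correction is +3.5 kcal/mol. This correction is made of +0.5 kcal/mol in zero-point energy and thermal enthalpy and +3.0 kcal/mol in the entropy term. For the 14,077 computed steps of whatever class in which one molecule becomes another, the largest with 26 non-hydrogen atoms, around a median of 0.0 kcal/mol, four in five of the corrections lie from -1.7 kcal/mol to +2.8 kcal/mol; for a step whose class is not counted, that gives: the electronic reaction energy as it stands, margin 2.8 kcal/mol. Set apart as this class, 133 counted steps show a median correction of +3.5 kcal/mol, with +2.4 kcal/mol to +4.0 kcal/mol for four in five; this step's own correction lies inside that range. The finer rule puts the reaction energy in free energy of a further step of the class at its electronic reaction energy plus 3.5 kcal/mol, margin 1.1 kcal/mol, that range's farthest reach from its median; what the margin covers is the correction's spread, not the error of a reaction energy. On this step the coarser rule adds nothing: -37.6 kcal/mol against -34.1 kcal/mol computed, 3.5 kcal/mol apart, outside the coarser rule's margin of 2.8 kcal/mol. The class's rule on this step: -37.6 kcal/mol plus 3.5 kcal/mol gives -34.1 kcal/mol, which is the computed value to the tenth; on this step the class's rule is the closer of the two. B3LYP-D3(BJ)/def2-SVP puts this step's electronic reaction energy too high: on the same geometries ωB97M-V/def2-TZVP gives -50.1 kcal/mol.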